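I start with the ring of six reacting atoms in which the bonds change. Four of them come from `N#C[c:4]1[cH:9][cH:5]o[cH:2]1`: C2, C4, C9 and C5. Two come from `CC(=O)/[CH:3]=[CH:7]/Cl`: C3 and C7. I read the substituents off the drawing. C4 carries the cyano group. C2 and C5 both stand next to the ring oxygen, and C9 lies between C4 and C5. C3 carries the acetyl group, and C7 carries the chlorine. C2 and C5 take the new bonds on one molecule, C3 and C7 on the other. There are two ways to join them. One pairing closes C5-C3 and C2-C7: these are the para paths. The other pairing closes C5-C7 and C2-C3: these are the meta paths. In the same step C3-C7 drops to a single bond, C5-C9 drops to a single bond, C4-C2 drops to a single bond, and C9-C4 rises to a double bond. Each pairing goes by two names, exo or endo. Four paths stand open, then. The exo para path gives `CC(=O)[C@@H]1[C@@H](Cl)[C@@H]2O[C@H]1C=C2C#N`. The endo meta path gives `CC(=O)[C@@H]1[C@@H](Cl)[C@@H]2C=C(C#N)[C@H]1O2`. The exo meta path gives `CC(=O)[C@H]1[C@H](Cl)[C@@H]2C=C(C#N)[C@H]1O2`. The endo para path gives `CC(=O)[C@@H]1[C@@H](Cl)[C@H]2O[C@@H]1C=C2C#N`.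

I have three questions. How far has each new bond come at each transition state? What barrier does each path have? What sets the transition states apart?

I need a yardstick for how far a bond has come. By bond order is meant the Wiberg bond order in the IAO basis, at B3LYP-D3(BJ)/def2-SVP. I take the exo para path now. C5-C3 stands at 31% of its change in bond order at the transition state of the exo para path, and C2-C7 stands at 56% of its change in bond order. On average the two forming bonds stand at 44% of their change in bond order. Now I need energies. Barriers are counted from the separated molecules; unless something else is named they are given in electronic energy, in the gas phase, at ωB97M-V/def2-TZVP//B3LYP-D3(BJ)/def2-SVP. For this path the calculation comes to a barrier on the exo para path of 21.9 kcal/mol in electronic energy above the separated molecules at ωB97M-V/def2-TZVP//B3LYP-D3(BJ)/def2-SVP in the gas phase.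

Next I go to the endo meta path, where the other pairing closes. C5-C7 stands at 57% of its change in bond order at the transition state of the endo meta path, and C2-C3 stands at 37% of its change in bond order. On average the two forming bonds stand at 47% of their change in bond order. I note from the calculation a barrier on the endo meta path of 20.5 kcal/mol in electronic energy above the separated molecules at ωB97M-V/def2-TZVP//B3LYP-D3(BJ)/def2-SVP in the gas phase.

The exo meta path keeps this pairing under the other name. C5-C7 stands at 51% of its change in bond order at the transition state of the exo meta path, and C2-C3 stands at 40% of its change in bond order. On average the two forming bonds stand at 46% of their change in bond order. Here the computed result is a barrier on the exo meta path of 21.2 kcal/mol in electronic energy above the separated molecules at ωB97M-V/def2-TZVP//B3LYP-D3(BJ)/def2-SVP in the gas phase.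

The endo para path brings me back to C5-C3 and C2-C7. C5-C3 stands at 28% of its change in bond order at the transition state of the endo para path, and C2-C7 stands at 61% of its change in bond order. On average the two forming bonds stand at 45% of their change in bond order. In the calculation this path has a barrier on the endo para path of 21.2 kcal/mol in electronic energy above the separated molecules at ωB97M-V/def2-TZVP//B3LYP-D3(BJ)/def2-SVP in the gas phase.

All four barriers are in hand. I compare them in pairs, starting with the two meta paths. The barrier in electronic energy above the separated molecules at ωB97M-V/def2-TZVP//B3LYP-D3(BJ)/def2-SVP in the gas phase of the exo meta path and that of the endo meta path lie 0.7 kcal/mol apart, which counts as about the same. The endo meta path and the exo meta path lie too close to name a winner. I turn to the two para paths. The barrier in electronic energy above the separated molecules at ωB97M-V/def2-TZVP//B3LYP-D3(BJ)/def2-SVP in the gas phase on the endo para path, 21.2 kcal/mol, and that on the exo para path, 21.9 kcal/mol, are about the same. Now I cross the pairings, with the two endo paths. The barrier in electronic energy above the separated molecules at ωB97M-V/def2-TZVP//B3LYP-D3(BJ)/def2-SVP in the gas phase of the endo meta path and that of the endo para path lie 0.7 kcal/mol apart, which counts as about the same. I hold the exo para path beside the endo meta path. Going from the exo para path to the endo meta path lowers the barrier in electronic energy above the separated molecules at ωB97M-V/def2-TZVP//B3LYP-D3(BJ)/def2-SVP in the gas phase by 1.4 kcal/mol, from 21.9 kcal/mol to 20.5 kcal/mol. The series as a whole shows a range of 1.4 kcal/mol between the lowest and the highest value of the barrier in electronic energy above the separated molecules at ωB97M-V/def2-TZVP//B3LYP-D3(BJ)/def2-SVP in the gas phase in the series.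

Now the transition states themselves. Where on the path do they stand? The transition state is central in all four paths. How even are the two new bonds? In rising order of the synchronicity at the transition state: the endo para path, 0.63; the exo para path, 0.71; the endo meta path, 0.79; the exo meta path, 0.88. On the para paths, which new bond has come further? At the transition state of the exo para path, C2-C7 is further along than C5-C3. I check the other para path as well. C2-C7 is further along than C5-C3 at the transition state of the endo para path.

What about the products? In rising order of the reaction energy in electronic energy between the separate, relaxed molecules of the two sides at ωB97M-V/def2-TZVP//B3LYP-D3(BJ)/def2-SVP in the gas phase: the endo para path, -13.5 kcal/mol, and the exo meta path, -13.4 kcal/mol, and the endo meta path, -13.3 kcal/mol, and the exo para path, -12.8 kcal/mol, about the same.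

Last, I look at a second set of barriers. The calculation also holds a barrier on the exo para path of 17.2 kcal/mol in electronic energy above the separated molecules at B3LYP-D3(BJ)/def2-SVP in the gas phase and a barrier on the endo meta path of 17.0 kcal/mol in electronic energy above the separated molecules at B3LYP-D3(BJ)/def2-SVP in the gas phase. Beside them stand a barrier on the exo meta path of 18.0 kcal/mol in electronic energy above the separated molecules at B3LYP-D3(BJ)/def2-SVP in the gas phase and a barrier on the endo para path of 16.3 kcal/mol in electronic energy above the separated molecules at B3LYP-D3(BJ)/def2-SVP in the gas phase.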